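The bonds to make in `Clc1ccc([C:5]#[N+:9][S-:8])cc1.CCO[C:4]#[CH:7]>>CCO[c:4]1[c:5](-c2ccc(Cl)cc2)[n:9][s:8][cH:7]1` are C5-C4 and S8-C7. The step drawn here, read from left to right, is a 1,3-dipolar cycloaddition of a nitrile sulfide to an alkyne.

The nitrile sulfide, `Clc1ccc([C:5]#[N+:9][S-:8])cc1`, is a chain of three atoms: C5, N9 and S8. C5 carries a benzene ring with a chlorine atom opposite the point of attachment, and it is triply bonded to N9. N9 bears a formal plus charge and S8 a formal minus charge, and N9 is the sole bonding partner of S8. The alkyne, `CCO[C:4]#[CH:7]`, has two reacting carbons, C4 and C7, joined by a triple bond. C4 carries the oxygen of an ethoxy group, and C7 carries a hydrogen atom.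

The two ends of the chain, C5 and S8, are the atoms that meet the alkyne. C5 pairs with the carbon that bears the ethoxy oxygen, and S8 pairs with the carbon that bears the hydrogen. As drawn, no bond breaks and no atom leaves: every atom of both molecules ends up in the product. C5-N9 is drawn as a triple bond on the left and as a ring bond on the right, and the same goes for C4-C7. The chlorophenyl group and the ethyl group are carried along unchanged.

The product, `CCO[c:4]1[cH:7][s:8][n:9][c:5]1-c1ccc(Cl)cc1`, has a new five-membered ring made of C4, C5, N9, S8 and C7, with nitrogen and sulfur bonded to each other and the formal charges gone. In that ring C4 bears the ethoxy group, C5 the chlorophenyl group and C7 its hydrogen, while N9 and S8 carry no substituent.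

Barriers from the separated molecules, in electronic energy, in the gas phase, on geometries optimised at B3LYP-D3(BJ)/def2-SVP. 8.0 kcal/mol at B3LYP-D3(BJ)/def2-SVP, 12.1 kcal/mol at ωB97M-V/def2-TZVP: this step's barrier moves by +4.1 kcal/mol between the two. Among the 298 steps of its class computed alike the median move is +3.9 kcal/mol; between +3.2 kcal/mol and +5.3 kcal/mol lie eight of ten: this step lies inside that span. For a next step of this class computed alike: add the class's median to the barrier at B3LYP-D3(BJ)/def2-SVP and allow for 1.4 kcal/mol: so near the sum came to the barrier at ωB97M-V/def2-TZVP in eight of ten or more of these steps. Tried on this step: 11.9 kcal/mol expected, 12.1 kcal/mol found at ωB97M-V/def2-TZVP: off by 0.2 kcal/mol, inside the allowance.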